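`O=[S@:3]1[CH2:2][CH:9]=[CH:4][C@H:6](c2ccc(Br)cc2)[O:8]1`

The ring of atoms in which the bonds change runs S3, C2, C9, C4, C6, O8 and back to S3. The reaction as drawn: `O=[S@:3]1[CH2:2][CH:9]=[CH:4][C@H:6](c2ccc(Br)cc2)[O:8]1>>O=[S:3]=[O:8].Brc1ccc(/[CH:6]=[CH:4]\[CH:9]=[CH2:2])cc1`. As drawn, from left to right, this step is a retro-hetero-Diels-Alder loss of sulfur dioxide from a sultine to a diene.

The reactant is a six-membered sultine. S3 is a stereocentre: it carries an exocyclic oxygen by a double bond and has single bonds to the ring atoms O8 and C2. C2 is a methylene carbon joined to C9, C9 has a double bond to C4, and C4 is joined to C6. C6 is the second stereocentre, with one hydrogen, O8 and a para-bromophenyl group on it.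

Two ring bonds break: C2-S3 and C6-O8. C9-C4 drops to a single bond. C2-C9 and C4-C6 each rise to a double bond, and O8-S3 rises to a double bond as well. At the saddle point the reacting atoms form a ring of six atoms, endo.

What is new on the right is two separate molecules. One is sulfur dioxide, with S3 bearing O8 and the exocyclic oxygen. The other is an open-chain diene with C2 as its terminal methylene and the aryl group on C6, where the aryl group and C9 stand cis across C4-C6 as drawn.

One level throughout, B3LYP-D3(BJ)/def2-SVP, geometries and harmonic frequencies included; 298.15 K, an ideal gas at 1 atm; in this class one molecule passes through the saddle point; each barrier is taken from the reactant at its lowest located minimum. To the electronic barrier are added the changes in zero-point energy and thermal enthalpy and the entropy term, which is minus the temperature times the change in entropy. This step has an electronic barrier of 20.0 kcal/mol; in free energy it stands at 19.2 kcal/mol: a correction of -0.8 kcal/mol. Over 324 counted steps of the class: a median correction of -1.9 kcal/mol, -2.3 kcal/mol to -1.2 kcal/mol for four in five; this step's correction lies over that range. For a further step of the class: its electronic barrier less 1.9 kcal/mol, margin 0.7 kcal/mol: enough in at least four of five counted steps. Here: 18.1 kcal/mol with the median correction, 19.2 kcal/mol by the calculation: 1.1 kcal/mol apart, outside the margin.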